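Start with the drawing of the methyl member: `C[S@@:3]([S:5][CH3:9])=[O:2]`. S3 carries the oxygen O2, a methyl group and the second sulfur S5, and S5 carries C9, which holds H9. The partner, `[CH3:9][S:5][S@:3](=[O:2])CC#N`, is the same molecule with a cyanomethyl group on S3 in place of that methyl group. The methyl reaction as drawn is `C[S@@:3]([S:5][CH3:9])=[O:2]>>[CH2:9]=[S:5].C[S:3][OH:2]`. H9-O2 forms, H9-C9 breaks and S5-S3 breaks; C9-S5 rises to a double bond and S3-O2 drops to a single bond. At the transition state the reacting atoms form a ring of five atoms. The new group stands directly on S3, one end of the breaking S5-S3 bond.

The forecaster reasoned that the cyano group would act on the reacting atoms only through S3. It expected the group to pull density from O2, and that should make O2 a poorer base for H9. The forecaster also argued that the S3-O2 fragment would leave with a partial negative charge that the group should stabilize. It concluded that this second effect would outweigh the first. The forecaster expected the cyanomethyl member to have the lower barrier, and it reasoned that the methylene between S3 and the cyano group would keep the gap modest.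

Unless something else is named, an energy here is an electronic energy at ωB97M-V/def2-TZVP on geometries from B3LYP-D3(BJ)/def2-SVP in the gas phase, and a barrier is counted from the reactant at its lowest located minimum. On the ranking of the two members, the blind forecast that the cyanomethyl member would have the lower barrier does not hold: the barrier in electronic energy above the reactant at its lowest located minimum at ωB97M-V/def2-TZVP//B3LYP-D3(BJ)/def2-SVP in the gas phase for the cyanomethyl member, 29.5 kcal/mol, is higher than that for the methyl member, 28.3 kcal/mol. The blind forecast of 1.5 kcal/mol for the gap by which the cyanomethyl member would lie below the other, both barriers taken in electronic energy above the reactant at its lowest located minimum at ωB97M-V/def2-TZVP//B3LYP-D3(BJ)/def2-SVP in the gas phase, came out 2.7 kcal/mol too large. In the calculation, the barrier in electronic energy above the reactant at its lowest located minimum at ωB97M-V/def2-TZVP//B3LYP-D3(BJ)/def2-SVP in the gas phase of the methyl member lies 1.2 kcal/mol below that of the cyanomethyl member.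

Now to the transition states. By bond order is meant the Wiberg bond order in the IAO basis, at B3LYP-D3(BJ)/def2-SVP. The changed group stands on S3. The bond to ask about next is S5-S3, and the methyl member makes the starting point. H9-O2 and S5-S3 are about equally far along at the transition state of the methyl member. The hydrogen on its way from C9 to O2 comes next: at the transition state of the methyl member, H9-C9 and H9-O2 are about equally far along. With the cyanomethyl group on S3, H9-O2, H9-C9 and S5-S3 are about equally far along at the transition state of the cyanomethyl member. Along the path, the transition state is central in both members. Looking across the pair, the two members are about the same in the mean share of their change in bond order that the three forming and breaking bonds have made, the share of its change in bond order that H9-O2 has made, the share of its change in bond order that H9-C9 has made, the share of its change in bond order that S5-S3 has made and the synchronicity, all at the transition state.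

The step ends with the fragments apart, and there the reaction energy in electronic energy between the separate, relaxed molecules of the two sides at ωB97M-V/def2-TZVP//B3LYP-D3(BJ)/def2-SVP in the gas phase for the cyanomethyl member, 23.4 kcal/mol, is lower than that for the methyl member, 26.2 kcal/mol. Repeating the barriers with the method that supplied the geometries, the barrier in electronic energy above the reactant at its lowest located minimum at B3LYP-D3(BJ)/def2-SVP in the gas phase for the methyl member, 17.1 kcal/mol, is lower than that for the cyanomethyl member, 18.9 kcal/mol.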